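A: We begin at the reactant end of the path. The reaction as drawn is `FC(F)(F)C(F)(F)[c:2]1cc[c:5]([O:11][CH2:10][CH:9]=[CH2:6])[cH:8][cH:7]1>>FC(F)(F)C(F)(F)[C:2]1=[CH:7][C@@H:8]([CH2:6][CH:9]=[CH2:10])[C:5](=[O:11])C=C1`.

B: Take me round the ring at that end.

A: C5 of the benzene ring carries O11, and O11 carries a three-carbon allyl chain, C10, C9 and C6, with the double bond between C9 and C6. C2, across the ring from C5, carries the pentafluoroethyl group. C8 is a ring carbon joined to C5, and it bears a hydrogen.

B: Now the right-hand side.

A: The ring of six carbons stays closed. C5 is now a carbonyl carbon, and C8 holds both its hydrogen and the allyl chain, joined through C6. C10 is now the methylene end of that chain.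

B: Give me the class of the step.

A: The step drawn here, read from left to right, is a Claisen-type [3,3]-sigmatropic rearrangement of an allyl vinyl or allyl aryl ether, sulfide or amine.

B: List the bonds that change.

A: C8-C6 forms and O11-C10 breaks. C5-O11 rises to a double bond, C10-C9 rises to a double bond, and C9-C6 drops to a single bond. In the ring, C7-C2 rises to a double bond. O11, C10, C9, C6, C8 and C5 make up the ring in which C8-C6 forms and O11-C10 breaks, and at the transition state that ring is a boat.

B: Fix the conventions, then take me along the path.

A: The level is B3LYP-D3(BJ)/def2-SVP in the gas phase and the energies are given in electronic energy, unless something else is named; a barrier is counted from the minimum at the reactant end of the path. By bond order is meant the Wiberg bond order in the IAO basis.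

B: Show me C8-C6 and O11-C10 on the path.

A: 25% into the stretch of the path in which the bonds change, the electronic energy at B3LYP-D3(BJ)/def2-SVP in the gas phase stands at 29.5 kcal/mol above the minimum at the reactant end of the path; C8-C6 is 2.56 Å long (bond order 0.09), O11-C10 is 1.85 Å long (0.61).

B: Do the two bonds change together or one after the other?

A: Along the path C8-C6 lags behind O11-C10. Along the path the bonds change in one stage.

B: Where does the transition state lie?

A: The transition state comes at 56% of the stretch of the path in which the bonds change.

B: And where do C8-C6 and O11-C10 stand there?

A: 56% into the stretch of the path in which the bonds change, the electronic energy at B3LYP-D3(BJ)/def2-SVP in the gas phase stands at 37.5 kcal/mol above the minimum at the reactant end of the path; C8-C6 is 2.27 Å long (bond order 0.34), O11-C10 is 2.23 Å long (0.23). At 56% of that stretch the path is not yet at its end: the energy there lies 23.8 kcal/mol above the minimum at the product end of the path. The calculation gives a reaction energy in electronic energy between the minima at the two ends of the path at B3LYP-D3(BJ)/def2-SVP in the gas phase that comes to 13.7 kcal/mol.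

B: How high is the barrier of this step?

A: The climb comes out as a 37.5 kcal/mol barrier in electronic energy above the minimum at the reactant end of the path at B3LYP-D3(BJ)/def2-SVP in the gas phase. A second level has a 44.7 kcal/mol barrier in electronic energy above the minimum at the reactant end of the path at ωB97M-V/def2-TZVP//B3LYP-D3(BJ)/def2-SVP in the gas phase.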